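`CN(C)C(=O)c1ccccc1-[c:6]1[n:7][n:3][n:5](C)[n:1]1`

A methyl group sits on N5 of the tetrazole ring. C6 carries a benzene ring, and the neighbouring position of that benzene ring bears the dimethylamide group. Drawn in full, the step is `CN(C)C(=O)c1ccccc1-[c:6]1[n:7][n:3][n:5](C)[n:1]1>>CN(C)C(=O)c1ccccc1[C:6]#[N+:1][N-:5]C.[N:7]#[N:3]`.

The step drawn here, read from left to right, is a loss of dinitrogen from a 2,5-disubstituted tetrazole to a nitrile imine.

Two bonds break, C6-N7 and N5-N3. N7 and N3 end up as dinitrogen. C6, N1 and N5 stay with the aryl group and the methyl group, and the right-hand side draws C6 and N1 with a triple bond, a positive charge on N1 and a negative charge on N5.

What should this cost? The forecaster reasoned that the ring would lose its delocalization and that this would cost a great deal. The forecaster judged the product dipole to be a poorer arrangement than the closed ring. It reasoned that the one compensation would be the triple bond between N7 and N3, and that this bond would still be incomplete at the transition state.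

Where should the transition state fall? The forecaster expected the step to cost energy overall, and that should place the transition state late, with both breaking bonds already long.

Which bond should go first? The forecaster thought N5-N3 weaker than C6-N7 and pictured the aryl group holding C6 firmly in conjugation, so N5-N3 should lengthen first and C6-N7 should lag. No intermediate should separate the two ruptures, and the forecaster concluded that the path would run in one stage.

Now the calculation. In all that comes next, the level is B3LYP-D3(BJ)/def2-SVP in the gas phase and the energies are given in electronic energy, unless something else is named; a barrier is counted from the minimum at the reactant end of the path. Throughout, charges are IAO charges and bond orders are Wiberg bond orders in the IAO basis.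

How do C6-N7 and N5-N3 stand on the climb? 26% into the stretch of the path in which the bonds change, the electronic energy at B3LYP-D3(BJ)/def2-SVP in the gas phase stands at 29.7 kcal/mol above the minimum at the reactant end of the path; C6-N7 is 1.41 Å long (bond order 1.12), N5-N3 is 1.84 Å long (0.72).

How do the two breaking bonds compare along the stretch? N5-N3 reaches half of its change at 31% of the stretch of the path in which the bonds change, and C6-N7 reaches half of its change at 49% of that stretch. Concerning the sequence, the blind forecast that N5-N3 would change before C6-N7 along the path has the numbers leaning in its favour: they put N5-N3 ahead, though not by enough on every measure for a firm call.

Where does the transition state lie? The transition state comes at 55% of the stretch of the path in which the bonds change. The blind forecast that the transition state would be late holds: judged by how far the bond changes have come, the transition state is late.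

How high is the climb to it? The calculation gives a 41.9 kcal/mol barrier in electronic energy above the minimum at the reactant end of the path at B3LYP-D3(BJ)/def2-SVP in the gas phase. Beside it stands a 49.8 kcal/mol barrier in electronic energy above the minimum at the reactant end of the path at ωB97M-V/def2-TZVP//B3LYP-D3(BJ)/def2-SVP in the gas phase. On the height, the blind forecast of 41.0 kcal/mol for the barrier in electronic energy above the minimum at the reactant end of the path at B3LYP-D3(BJ)/def2-SVP in the gas phase was 0.9 kcal/mol too low, which counts as a hit.

For the shape of the path, the blind forecast that the path would run in one stage holds: the path runs in one stage.

And where do C6 and N5 stand further along the path? 76% into the stretch of the path in which the bonds change, the electronic energy at B3LYP-D3(BJ)/def2-SVP in the gas phase stands at 35.7 kcal/mol above the minimum at the reactant end of the path; C6-N7 is 2.14 Å long (bond order 0.20), N5-N3 is 2.32 Å long (0.16).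

At 76% of that stretch the path is not yet at its end: the energy there lies 14.7 kcal/mol above the minimum at the product end of the path. In the calculation the step has a reaction energy of 21.0 kcal/mol in electronic energy between the minima at the two ends of the path at B3LYP-D3(BJ)/def2-SVP in the gas phase.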